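Seeing only the structures, a forecaster would first ask which atoms are to meet. The step as drawn is `CO[c:3]1o[cH:2][cH:6][cH:8]1.CN(C)C(=O)C[CH:1]=[O:9]>>CO[C@:3]12O[C@H:2]([CH:6]=[CH:8]1)[O:9][C@H:1]2CC(=O)N(C)C`. The step drawn here, read from left to right, is a hetero-Diels-Alder reaction of a diene with a heterodienophile. Partner A is `CO[c:3]1[cH:8][cH:6][cH:2]o1`, which bears C2, C3, C6 and C8, and partner B is `CN(C)C(=O)C[CH:1]=[O:9]`, which bears C1 and O9.

What must change? The drawing settles that. C3 carries the methoxy group and stands beside the ring oxygen, with C2 on the other side of that oxygen. C1 is the aldehyde carbon of partner B and O9 is its oxygen. Two bonds form, C3-C1 and C2-O9. C1-O9 drops to a single bond, C8-C6 rises to a double bond, and the ring oxygen ends up bridging C3 and C2 in the product.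

What should the transition state look like? The forecaster mistakenly reasoned that the methoxy group would make C3 the most nucleophilic carbon of the ring, when that carbon is really C2, at the far end of the diene. It judged that C1 would be the electrophilic end of the aldehyde. On that reasoning, one would expect C3-C1 to be well on its way at the transition state, and that O9 would still be only loosely engaged with C2. The forecaster concluded that this long carbon-oxygen contact would keep the transition state central.

How high should the barrier be? The forecaster thought that an aldehyde adding to a diene should be sluggish in itself. It reasoned that the methoxy group and a polar transition state would bring that barrier down.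

How long is the new carbon-carbon bond at the saddle point? The optimised structure has a C3-C1 distance of 1.93 Å at the transition state. The forecast of 2.05 Å for C3-C1 is 0.12 Å longer than the calculated value and counts as a hit.

And the carbon-oxygen contact? The same structure has a C2-O9 distance of 1.94 Å. The forecast of 2.45 Å for C2-O9 is 0.51 Å longer than the calculated value. In the finished ring system the calculation places a C3-C1 distance of 1.59 Å at the product end of the path and a C2-O9 distance of 1.44 Å.

How far have the bonds come in electronic terms? The charges are IAO charges and the bond orders are of Wiberg's kind, in the IAO basis, at B3LYP-D3(BJ)/def2-SVP. The saddle point carries C3-C1 with a bond order of 0.53 at the transition state and C2-O9 with a bond order of 0.41. The ring of partner A shows C8-C6 with a bond order of 1.61, C3-C8 with a bond order of 1.15 and C6-C2 with a bond order of 1.23. The carbonyl of partner B shows C1-O9 with a bond order of 1.33. Set against the whole path, C3-C1 stands at 59% of its change in bond order, and C2-O9 stands at 45% of its change in bond order. On average the two forming bonds stand at 52% of their change in bond order. The path runs in one stage. The blind forecast that the transition state would be central holds: the transition state is central.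

Which way does charge travel? The gap from the HOMO of partner A to the LUMO of partner B at B3LYP-D3(BJ)/def2-SVP, 5.0 eV, is smaller than the gap from the HOMO of partner B to the LUMO of partner A at B3LYP-D3(BJ)/def2-SVP, 7.5 eV. Then the charges: partner A has given up 0.28 e of charge at the transition state, and partner B has taken up 0.28 e of charge at the transition state.

What does the step cost in energy? Unless something else is named, barriers are counted from the separated molecules and given in electronic energy, in the gas phase, at ωB97M-V/def2-TZVP//B3LYP-D3(BJ)/def2-SVP. Between the two ends of the step stands a -3.4 kcal/mol reaction energy at ωB97M-V/def2-TZVP//B3LYP-D3(BJ)/def2-SVP in the gas phase, in electronic energy, between the separate, relaxed molecules of the two sides. The next question is what bending the two partners costs. The 31.6 kcal/mol of electronic energy to distort partner A, the 20.7 kcal/mol of electronic energy to distort partner B and the electronic interaction energy of -31.4 kcal/mol between them add up to the barrier of 20.9 kcal/mol in electronic energy above the separated molecules at B3LYP-D3(BJ)/def2-SVP in the gas phase. The electronic distortion energy of partner A at B3LYP-D3(BJ)/def2-SVP in the gas phase, 31.6 kcal/mol, is larger than that of partner B, 20.7 kcal/mol.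

Two continuum media come next. Going from the gas phase to the SMD (solvation model based on density) continuum model of acetonitrile at B3LYP-D3(BJ)/def2-SVP, in electronic energy, raises the barrier, counted from the separated molecules, by 1.2 kcal/mol. Going from the gas phase to the SMD (solvation model based on density) continuum model of toluene at B3LYP-D3(BJ)/def2-SVP, in electronic energy, raises the barrier, counted from the separated molecules, by 1.1 kcal/mol.

Last comes the height of the barrier across the levels of theory. Keeping the structures of the saddle point and of the minima on both sides as B3LYP-D3(BJ)/def2-SVP gave them, the barrier in electronic energy above the separated molecules in the gas phase is 20.9 kcal/mol at B3LYP-D3(BJ)/def2-SVP, 29.3 kcal/mol at B3LYP/6-31G(d), 25.9 kcal/mol at B3LYP-D3(BJ)/def2-TZVP, 27.1 kcal/mol at ωB97X-D/def2-TZVP and 23.0 kcal/mol at ωB97M-V/def2-TZVP. The blind forecast of 18.0 kcal/mol for the barrier in electronic energy above the separated molecules at ωB97M-V/def2-TZVP//B3LYP-D3(BJ)/def2-SVP in the gas phase lies 5.0 kcal/mol under the calculated value.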